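`CC(=O)c1ccc([C:6]#[C:9][CH2:1][O:4][S@@:8](C)=O)cc1>>CC(=O)c1ccc([C:6](=[C:9]=[CH2:1])[S@:8](C)(=O)=[O:4])cc1`

`C[S@@:8](=O)[O:4][CH2:1][C:9]#[C:6]c1cccc(Cl)c1>>C[S@@:8](=O)(=[O:4])[C:6](c1cccc(Cl)c1)=[C:9]=[CH2:1]`

As drawn, from left to right, either reaction is a [2,3] rearrangement of a propargyl sulfinate to an allenyl sulfone.

One change separates the two structures: the aryl group on C6, which is 4-acetylphenyl in the 4-acetylphenyl member and 3-chlorophenyl in the 3-chlorophenyl member. Everything else in the two drawings is shared.

Each reactant has a sulfur atom, S8, carrying a methyl group and a doubly bonded oxygen, with a single bond to O4. O4 sits on the methylene carbon C1, and C1 is attached to the alkyne carbon C9. C9 is triply bonded to C6, and C6 holds the aryl ring.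

The bond changes are the same for both members: C6-S8 forms and C1-O4 breaks. O4-S8 rises to a double bond, and so does C9-C1. C6-C9 is drawn triple in the reactant and double in the product. The reacting atoms are S8, O4, C1, C9 and C6, and at the transition state they form a ring of five atoms.

The varied ring is bonded directly to C6, an atom that gains a bond. The acetyl group stands para to the ring carbon attached to C6, and the chlorine atom stands meta to it. Neither substituent is on a reacting atom.

Each product is an allene with a terminal methylene at C1 and a central carbon at C9. Its other end, C6, bears the aryl ring and a methyl sulfone group, whose sulfur S8 carries two doubly bonded oxygens.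

Both levels are asked on one set of geometries, optimised at B3LYP-D3(BJ)/def2-SVP; the kind of energy and the medium stay the same throughout: electronic energy, in the gas phase; the two barriers have one kind of zero: the reactant at its lowest located minimum; no lower barrier is named where the two lie within 1.0 kcal/mol.

At M06-2X/def2-TZVP the calculation gives 30.4 kcal/mol for the 4-acetylphenyl member and 31.7 kcal/mol for the 3-chlorophenyl member; between the two lies a gap of 1.3 kcal/mol, the 4-acetylphenyl member being the lower.

At ωB97M-V/def2-TZVP the barrier is 27.1 kcal/mol for the 4-acetylphenyl member and 27.9 kcal/mol for the 3-chlorophenyl member; the gap, 0.8 kcal/mol, is too close to call.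

The 4-acetylphenyl member's barrier moves by -3.3 kcal/mol from M06-2X/def2-TZVP to ωB97M-V/def2-TZVP, the 3-chlorophenyl member's by -3.8 kcal/mol; the 3-chlorophenyl member's barrier less the 4-acetylphenyl member's makes a gap of +1.3 kcal/mol before the change and of +0.8 kcal/mol after, a move of 0.5 kcal/mol.

Across 39 counted pairs of 33 reactions in this class, barriers move by 2.6 kcal/mol in the median, gaps by 0.2 kcal/mol, each taken without its sign; in eight of ten pairs the gap moves by 0.8 kcal/mol at most; of the 16 pairs whose gap is called at M06-2X/def2-TZVP, the order is kept at ωB97M-V/def2-TZVP by 13, turned round by none and too close to call for 3; this pair is one of those counted.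

For a further pair of this class, carry the gap over from M06-2X/def2-TZVP to ωB97M-V/def2-TZVP unchanged and allow 0.8 kcal/mol, which covers eight cases of ten; a single barrier is another matter: its median move, 2.6 kcal/mol, is at least twice the gap's, 0.2 kcal/mol; the 0.8 kcal/mol comes from the spread of the gaps' moves and holds nothing of the error of either level.

Here the gap moves by 0.5 kcal/mol and so lies within the 0.8 kcal/mol that eight of ten keep; the 4-acetylphenyl member has the lower barrier at M06-2X/def2-TZVP; at ωB97M-V/def2-TZVP the two are too close to call.

How often such an estimate holds was counted on some computed cases of the class; for further cases it may hold less often.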